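The forecaster saw the drawn structures and the bonds that change, and it saw no number from the calculation. This is what lay in front of it: `c1cc(F)ccc1CNC(Cn1c(ccc(C(N[C@H](C)c2[nH][c:3](c(C)n2)[CH:5]=[CH2:4])=O)c1)=O)=O.C[CH:8]C>>Fc1ccc(CNC(Cn2c(=O)ccc(C(N[C@@H](c3[nH][c:3](c(n3)C)[CH:5][CH2:4][CH:8](C)C)C)=O)c2)=O)cc1`

In kind, the step is an attack of a carbon radical at the methylene carbon of a vinyl arene.

For a chemist reading the drawing, the vinyl group sits on ring carbon C3, with C5 next to the ring and C4 as the methylene carbon. C8 is the radical carbon of the isopropyl radical and carries two methyl groups. C4-C8 forms and C4-C5 falls to a single bond. The product carries its unpaired electron on C5.

The forecaster reasoned that the unpaired electron on C5 would spread into the ring, much as in a benzylic radical. Swapping the double bond for a new carbon-carbon single bond should make the step clearly exothermic, so the transition state was expected to be early. An early transition state should have a long forming bond. Attack at C4 should meet little hindrance, and the two methyl groups on C8 should add only a small penalty. The forecaster judged polar assistance to be weak. The forecaster reasoned that donation from the ring nitrogen would slightly offset the gain from conjugation. The forecaster thought the distant amide and pyridone portions would have little direct effect on the barrier. The forecaster reasoned that some attraction between the partners would be given up at the saddle point, and that this should raise the barrier a little. The forecaster concluded with one figure for the barrier and one for C4-C8 at the saddle.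

Now to the calculation. For everything below, gas-phase electronic energy is meant, counted from the complex of both partners. The energies and geometries were produced by OrbMol v2, a neural network potential.

How high is the climb? The computation gives a 5.7 kcal/mol barrier. The blind forecast of 6.5 kcal/mol for the barrier came out 0.8 kcal/mol too high. One arrangement and conformer of the partners was followed, and a lower one may exist.

The step as a whole carries a reaction energy that comes to -32.3 kcal/mol between the minima at either end.

Next come the geometries. The vinyl bond shows a C4-C5 length of 1.33 Å at the reactant end of the path, C4-C5 at 1.35 Å in the transition structure and C4-C5 at 1.49 Å at the path's product end. The bond from C5 to the ring shows C5-C3 at 1.45 Å at the path's start, C5-C3 at 1.44 Å in the transition state and C5-C3 at 1.39 Å at the path's end.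

That leaves the new bond. The product structure has C4-C8 at 1.54 Å at the path's end. The optimised transition state has a C4-C8 separation of 2.35 Å at the saddle. The forecast of 2.30 Å for C4-C8 proved 0.05 Å too short. The potential imitates ωB97M-V with def2-TZVPD.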